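I start with what the forecaster could see. It saw the two drawn molecules, the drawn product, the list of bonds that change, and the question. It saw no energy, no length, no bond order. I put myself in the same place and read the reaction as drawn: `F[C:2]([CH:9]=[CH2:3])=[CH2:5].O=C[C:6](Cl)=[CH2:4]>>O=C[C@@:6]1(Cl)[CH2:3][CH:9]=[C:2](F)[CH2:5][CH2:4]1`.

Naming comes next: partner A is `[CH2:3]=[CH:9][C:2](=[CH2:5])F`, which bears C2, C3, C5 and C9, and partner B is `[CH2:4]=[C:6](Cl)C=O`, which bears C4 and C6. Partner A is a chain of four carbons with fluorine on C2. Its ends are C3 and C5. Partner B has a double bond between C6 and C4. C6 bears the chlorine and the aldehyde group. C4 is a plain methylene end. Two new bonds are needed. C3-C6 forms. C5-C4 forms. The product as drawn is a ring of six carbons. C9-C2 rises to a double bond. C3-C9 drops to a single bond. C2-C5 drops to a single bond. C6-C4 drops to a single bond.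

Now the reasoning from the structures alone. The forecaster reasoned that chlorine and the aldehyde group make partner B hungry for electrons. The forecaster thought that fluorine is a poor helper on partner A. It expected a barrier below that of the unsubstituted pair, but not dramatically so. On the two new bonds, the forecaster argued that C4 should be the end of partner B most ready to bond. It reasoned that fluorine on C2 should make C5 the richer end of partner A. The forecaster concluded that C5-C4 should be the shorter contact at the saddle point, and that C3-C6 should still be long. The forecaster judged that the reaction should release a fair amount of energy over a moderate barrier, and that the saddle point should therefore come early.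

That is the forecast. Now I go to the calculation, one question at a time.

How long are the two contacts? I take the one at the substituted carbon to begin with. The optimised saddle point has C3-C6 measuring 2.73 Å at the transition state. On this length, the forecast of 2.60 Å for C3-C6 was 0.13 Å too short, which counts as a hit. Then the contact at the methylene end. The same structure shows C5-C4 measuring 2.01 Å. The forecast of 2.10 Å for C5-C4 was 0.09 Å too long, which counts as a hit.

How far along are the bonds? I need a definition here: by bond order is meant the Wiberg bond order in the IAO basis, by charge the IAO charge, at B3LYP-D3(BJ)/def2-SVP. With that fixed, C3-C6 has covered 16% of the way to its product bond order at the transition state, and C5-C4 has covered 49% of the way to its product bond order. I also want the average, and the two forming bonds have made 33% of their change in bond order on average. As to where the saddle point lies on the path, the blind forecast that the transition state would be early holds: the saddle point is early.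

How does charge move between the two molecules? In the calculation, partner A has given up 0.18 e of charge at the transition state.

How high is the climb? I fix the convention once: what follows is electronic energy at PBE0-D3(BJ)/def2-SVP on geometries from B3LYP-D3(BJ)/def2-SVP in the gas phase wherever nothing else is named, with each barrier counted from the separated molecules. I look at the end of the path before the top. The computed result for the whole reaction is a reaction energy in electronic energy between the separate, relaxed molecules of the two sides at PBE0-D3(BJ)/def2-SVP//B3LYP-D3(BJ)/def2-SVP in the gas phase that comes to -57.9 kcal/mol. Then the top itself. The calculation finds a barrier in electronic energy above the separated molecules at PBE0-D3(BJ)/def2-SVP//B3LYP-D3(BJ)/def2-SVP in the gas phase that comes to 6.4 kcal/mol. For this height, the blind forecast of 15.0 kcal/mol for the barrier in electronic energy above the separated molecules at PBE0-D3(BJ)/def2-SVP//B3LYP-D3(BJ)/def2-SVP in the gas phase was 8.6 kcal/mol too high. On the same geometries the more reliable ωB97M-V/def2-TZVP gives this step a barrier of 16.2 kcal/mol and a reaction energy of -48.5 kcal/mol.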